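Let us start from what is drawn. In `N[CH:2]1[C:4](=O)[O:5][CH2:1]1` we have a ring of four atoms: C1, C2, C4 and O5. C2 carries the amino group, C4 carries the carbonyl oxygen, and C1 is a methylene joined to the ring oxygen O5. In `C[CH:1]1[O:5][C:4](=O)[CH:2]1N` one hydrogen on C1 is replaced by a methyl group, and nothing else is touched. The step is `N[CH:2]1[C:4](=O)[O:5][CH2:1]1>>N[CH:2]=[CH2:1].O=[C:4]=[O:5]` for the hydrogen member. C1-O5 breaks and C2-C4 breaks, carbon dioxide leaves, and an alkene bearing the amino group remains. The changed group therefore sits directly on an atom that gives up a bond.

What would one say from the structures alone? The forecaster reasoned that the carbon-oxygen bond would loosen ahead of the carbon-carbon bond, so that C1 would take on some positive character. The forecaster argued that a methyl group on that carbon would stabilise such a charge. It reasoned that the amino group would help both members alike. The forecaster expected the more substituted alkene to be felt in part at the transition state as well. The cis placement of methyl and amino was thought to cost something, though that cost should stay below the electronic gain. The methyl member should then have the lower barrier.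

Now we need energies, and the convention comes with them: what follows is electronic energy at ωB97M-V/def2-TZVP on geometries from B3LYP-D3(BJ)/def2-SVP in the gas phase wherever nothing else is named, with each barrier counted from the minimum at the reactant end of the path. On the order of the two members, the blind forecast that the methyl member would have the lower barrier holds: the barrier in electronic energy above the minimum at the reactant end of the path at ωB97M-V/def2-TZVP//B3LYP-D3(BJ)/def2-SVP in the gas phase for the hydrogen member, 45.4 kcal/mol, is higher than that for the methyl member, 42.2 kcal/mol. For the pair, the calculation gives that the barrier in electronic energy above the minimum at the reactant end of the path at ωB97M-V/def2-TZVP//B3LYP-D3(BJ)/def2-SVP in the gas phase of the methyl member lies 3.2 kcal/mol below that of the hydrogen member. On the size of the gap, the blind forecast of 2.5 kcal/mol for the gap by which the methyl member would lie below the other, both barriers taken in electronic energy above the minimum at the reactant end of the path at ωB97M-V/def2-TZVP//B3LYP-D3(BJ)/def2-SVP in the gas phase, came out 0.7 kcal/mol too small, which counts as a hit.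

Next we look at each transition state, and a word on terms is due: bond orders are Wiberg bond orders in the IAO basis, at B3LYP-D3(BJ)/def2-SVP. The methyl group stands on C1. The bond to ask about is C1-O5. In the calculation C1-O5 has made 71% of its change in bond order at the transition state of the hydrogen member, and at the transition state of the hydrogen member, C2-C4 is less advanced than C1-O5. Turning to the methyl member, the calculation gives that C1-O5 has made 76% of its change in bond order at the transition state of the methyl member, and C1-O5 is further along than C2-C4 at the transition state of the methyl member. For the other breaking bond, the calculation finds that the share of its change in bond order that C2-C4 has made at the transition state of the hydrogen member, 40%, and that at the transition state of the methyl member, 36%, are about the same. In length, the calculation has it that C2-C4 at the transition state of the methyl member, 1.75 Å, is shorter than that bond at the transition state of the hydrogen member, 1.79 Å. As for position along the path, the transition state is central in both members. Where the step ends, the calculation gives that the reaction energy in electronic energy between the minima at the two ends of the path at ωB97M-V/def2-TZVP//B3LYP-D3(BJ)/def2-SVP in the gas phase for the hydrogen member, -18.8 kcal/mol, is lower than that for the methyl member, -14.8 kcal/mol.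

And the C1-O5 distance at the transition state, set beside the barrier?

In this pair the lower barrier in electronic energy above the minimum at the reactant end of the path at ωB97M-V/def2-TZVP//B3LYP-D3(BJ)/def2-SVP in the gas phase goes with the longer C1-O5 distance at the transition state.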